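In `[H]/[N:9]=[CH:5]/[C:3](C)=[C:6]=[O:1]>>C[C@@:3]12[C:6](=[O:1])[C@@H:5]1[NH:9]2` the bonds to be made are C5-C6 and C3-N9, and no bond has to be broken outright: C3-C6 drops to a single bond, and C5-N9 drops to a single bond. Sorted by what happens to the bonds, this step stands with steps that start from one molecule, from a public data set, recomputed alike, in which likewise a carbon-carbon bond forms, a carbon-nitrogen bond forms, a carbon-carbon double bond becomes a single bond and a carbon-nitrogen double bond becomes a single bond. Membership goes by the changing bonds and by which of them share an atom, not by what else the molecule bears; the largest member has 9 non-hydrogen atoms. The reactant is one small open-chain molecule, a ketene joined to an imine. C3 is the substituted ketene carbon: it bears a methyl group and C5, and it is doubly bonded to C6. C6 is doubly bonded to O1 and carries no other substituent. C5 is the imine carbon, with one hydrogen, and its double bond runs to N9, which also bears one hydrogen. C5 and C6 are both attached to C3, so the new C5-C6 bond closes a three-membered ring of carbon atoms. C3 and N9 are both attached to C5, so the new C3-N9 bond closes a three-membered ring that contains nitrogen. The product is a bicyclic ketone of four ring atoms, its two three-membered rings sharing C3-C5. C3 and C5 are the bridgehead atoms, C3 with its methyl group and C5 with its hydrogen; C6 is the ketone carbon of one bridge, and N9, with its hydrogen, is the other bridge. On geometries from B3LYP-D3(BJ)/def2-SVP throughout: electronic energies in the gas phase, with barriers from the minimum at the reactant end of the path. This step's barrier is 80.0 kcal/mol at M06-2X/def2-TZVP and 80.5 kcal/mol at ωB97M-V/def2-TZVP: it moves by +0.5 kcal/mol. The 91 steps of its class computed alike show -1.3 kcal/mol in the median for that change, eight of ten between -2.8 kcal/mol and +0.5 kcal/mol: this step lies at the upper edge of that span. Here the allowance outweighs the class's median move, -1.3 kcal/mol; what carries over to a next step computed alike is the barrier at M06-2X/def2-TZVP plus the class's median, with an allowance of 1.8 kcal/mol, as an estimate of the barrier at ωB97M-V/def2-TZVP: it held in eight of ten or more of these steps. This step's own barriers, 80.0 kcal/mol at M06-2X/def2-TZVP and 80.5 kcal/mol at ωB97M-V/def2-TZVP, differ by 0.5 kcal/mol; the class's median added gives a sum of 78.7 kcal/mol, 1.8 kcal/mol away: within the allowance; on this step the median added makes the miss larger, not smaller. This step belongs to the 91 steps counted.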